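I look at the two partners first. `[CH2:9]=[C:8]=O` is the plain ketene: C8 carries the oxygen, and C9 is a methylene end with only hydrogens on it. `CC(C)(C)[CH:1]=[C:3]=O` has the same unit, with a tert-butyl group in place of one hydrogen. That group sits on C1, directly on a reacting atom, and next to C1 stands C3, which carries the oxygen. The product, `CC(C)(C)[CH:1]1[C:8](=O)[CH2:9][C:3]1=O`, has a four-membered ring with a carbonyl group at two opposite corners and the tert-butyl group on a ring carbon between them. C9-C3 is one new bond and C8-C1 is the other. C9-C8 drops to a single bond, and C1-C3 drops to a single bond.

The step drawn here, read from left to right, is a [2+2] cycloaddition of two ketenes to a cyclobutane-1,3-dione.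

Now I want a barrier for this step, and one saddle point can be quoted in several ways. Which number do I write in my notebook? How high is it, which kind of energy does it refer to, and how far apart do the different versions sit?

Unless something else is named, an energy here is an electronic energy at ωB97M-V/def2-TZVP on geometries from B3LYP-D3(BJ)/def2-SVP in the gas phase, and a barrier is counted from the separated molecules. On that footing, the step carries a 20.5 kcal/mol barrier in electronic energy above the separated molecules at ωB97M-V/def2-TZVP//B3LYP-D3(BJ)/def2-SVP in the gas phase. That is the starting figure, and the other kinds of energy can be placed beside it one by one.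

Zero-point energy is the first stop, and here the step shows a 22.4 kcal/mol barrier in electronic energy with zero-point energy above the separated molecules at ωB97M-V/def2-TZVP//B3LYP-D3(BJ)/def2-SVP in the gas phase. Moving on to enthalpy, the calculation reports a 21.5 kcal/mol barrier in enthalpy above the separated molecules at ωB97M-V/def2-TZVP//B3LYP-D3(BJ)/def2-SVP in the gas phase. Free energy comes next, and the harmonic treatment gives a 34.0 kcal/mol barrier in free energy (harmonic, 1 atm) above the separated molecules at ωB97M-V/def2-TZVP//B3LYP-D3(BJ)/def2-SVP in the gas phase. Treating the low modes after Grimme leads to a 34.3 kcal/mol barrier in free energy (low modes after Grimme, 1 atm) above the separated molecules at ωB97M-V/def2-TZVP//B3LYP-D3(BJ)/def2-SVP in the gas phase.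

One choice remains for a free energy. The standard state of a dissolved species is the reference concentration to which its free energy is referred, in place of the reference pressure used for a gas. On a molar footing, the harmonic treatment gives a 32.1 kcal/mol barrier in free energy (harmonic, 1 M) above the separated molecules at ωB97M-V/def2-TZVP//B3LYP-D3(BJ)/def2-SVP in the gas phase, and the Grimme treatment gives a 32.4 kcal/mol barrier in free energy (low modes after Grimme, 1 M) above the separated molecules at ωB97M-V/def2-TZVP//B3LYP-D3(BJ)/def2-SVP in the gas phase. The method used for the geometries can be followed the same way, and there going from electronic energy to free energy (low modes after Grimme, 1 M) at B3LYP-D3(BJ)/def2-SVP in the gas phase raises the barrier, counted from the separated molecules, by 12.0 kcal/mol.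

That leaves the method itself. The structures stay exactly as they are, and only the energy evaluation changes. What does each method make of the same saddle point?

With the saddle point and the minima on both sides kept as optimised at B3LYP-D3(BJ)/def2-SVP, the barrier in electronic energy above the separated molecules in the gas phase comes to 16.1 kcal/mol at B3LYP-D3(BJ)/def2-SVP, 20.4 kcal/mol at M06-2X/6-311+G(d,p), 18.7 kcal/mol at M06-2X/6-31G(d), 21.2 kcal/mol at M06-2X/def2-TZVP and 20.5 kcal/mol at ωB97M-V/def2-TZVP. Now each one in turn, beside the method that produced the geometries. Set against B3LYP-D3(BJ)/def2-SVP, M06-2X/6-31G(d)//B3LYP-D3(BJ)/def2-SVP raises the barrier, counted from the separated molecules, by 2.6 kcal/mol, both in electronic energy in the gas phase. Next, set against B3LYP-D3(BJ)/def2-SVP, M06-2X/6-311+G(d,p)//B3LYP-D3(BJ)/def2-SVP raises the barrier, counted from the separated molecules, by 4.3 kcal/mol, both in electronic energy in the gas phase. Finally, set against B3LYP-D3(BJ)/def2-SVP, M06-2X/def2-TZVP//B3LYP-D3(BJ)/def2-SVP raises the barrier, counted from the separated molecules, by 5.1 kcal/mol, both in electronic energy in the gas phase.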